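Let us begin with what the forecaster had in front of it. It saw the two structures on either side of the step and the list of bonds that change. It was also told the level and the medium. It could not see a single number from the calculation: no energy, no length, no bond order, no charge.

So look at what it had. The reactant is the imine `C=[CH:4][N:9]=[C:8](C)[CH3:3]`. Nitrogen N9 carries a vinyl group through C4, and C4 bears the hydrogen H4. On the other side of nitrogen sits C8, which carries two methyl groups, and one of them is C3. The products are `C=[C:4]=[N+:9]=[C-:8]C` and methane, `[CH4:3]`. C3-C8 breaks, C4-H4 breaks, C3-H4 forms, and C4-N9 gains double-bond character.

What would somebody make of this with no computer at hand? The forecaster reasoned that H4, C4, N9, C8 and C3 would form a cycle at the transition state. It reasoned that the hydrogen could not travel along a straight line inside that cycle, and it expected a penalty for this. The forecaster argued that this penalty should come on top of the cost of breaking a carbon-carbon single bond and a vinylic carbon-hydrogen bond.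

And the far end of the step? The forecaster judged the product side to be unfavourable as well. It reasoned that the fragment left behind would be a charge-separated cumulene with a formally negative C8, and that only a methyl group would be there to help that charge. The forecaster concluded that the transition state should lie late and resemble the products. It expected C3-C8 to be largely broken at that point. It also expected the hydrogen to be well detached from C4. From all these costs the forecaster inferred a figure for the barrier.

Now turn to the calculation. How high is the climb? First the convention: unless something else is named, an energy here is an electronic energy at ωB97M-V/def2-TZVP on geometries from B3LYP-D3(BJ)/def2-SVP in the gas phase, and a barrier is counted from the minimum at the reactant end of the path. Keeping the structures of the saddle point and of the minima on both sides as B3LYP-D3(BJ)/def2-SVP gave them, the barrier in electronic energy above the minimum at the reactant end of the path in the gas phase is 89.8 kcal/mol at B3LYP-D3(BJ)/def2-SVP, 95.9 kcal/mol at M06-2X/def2-TZVP and 96.3 kcal/mol at ωB97M-V/def2-TZVP. The blind forecast of 82.0 kcal/mol for the barrier in electronic energy above the minimum at the reactant end of the path at ωB97M-V/def2-TZVP//B3LYP-D3(BJ)/def2-SVP in the gas phase came out 14.3 kcal/mol too low.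

What does the whole step cost? The calculation has a reaction energy of 65.3 kcal/mol in electronic energy between the minima at the two ends of the path at ωB97M-V/def2-TZVP//B3LYP-D3(BJ)/def2-SVP in the gas phase.

Now to the bonds themselves. Along the path the bonds change in one stage. Take the carbon-carbon bond that goes: the optimised structures have a C3-C8 distance of 1.51 Å at the reactant end of the path and a C3-C8 distance of 2.40 Å at the transition state. The forecast of 2.25 Å for C3-C8 came out 0.15 Å too short, which counts as a hit.

Now look at the carbon that gives up the hydrogen. Here you find a C4-H4 distance of 1.10 Å at the reactant end of the path and a C4-H4 distance of 1.45 Å at the transition state. As for this bond, the forecast of 1.55 Å for C4-H4 came out 0.10 Å too long, which counts as a hit.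

Where has the hydrogen got to? You find a C3-H4 distance of 1.34 Å, next to a C3-H4 distance of 1.10 Å at the product end of the path.

Two further measures come in at this point: by bond order is meant the Wiberg bond order in the IAO basis, by charge the IAO charge, at B3LYP-D3(BJ)/def2-SVP. The charges come next, atom by atom. The hydrogen in transit carries a charge of 0.10 e on H4 at the reactant end of the path and a charge of 0.14 e on H4 at the transition state. C3, its new partner, carries a charge of -0.42 e on C3 at the reactant end of the path and a charge of -0.56 e on C3 at the transition state. C4, its old partner, carries a charge of -0.03 e on C4 at the reactant end of the path and a charge of -0.05 e on C4 at the transition state.

And the bond orders? The saddle point has C3-H4 with a bond order of 0.55, C3-C8 with a bond order of 0.30 and C4-H4 with a bond order of 0.41. The link between the vinyl carbon and nitrogen appears as C4-N9 with a bond order of 1.22. The bond order of C4-H4 at the transition state, 0.41, is larger than that of C3-C8, 0.30.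

How far has each bond come? Take each bond order as a share of its whole change: C3-C8 stands at 71% of its change in bond order at the transition state. C3-H4 stands at 56% of its change in bond order, and C4-H4 stands at 56% of its change in bond order. On average the three forming and breaking bonds stand at 61% of their change in bond order. The blind forecast that the transition state would be late holds: the transition state is late.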